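The propyl member: `CCC[C:9]1=[CH:4][C:7](=O)[C@@H:1]1C>>CCC/[C:9]([CH:4]=[C:7]=O)=[CH:1]/C`. The pentafluorophenyl member: `C[C@@H:1]1[C:7](=O)[CH:4]=[C:9]1c1c(F)c(F)c(F)c(F)c1F>>C/[CH:1]=[C:9](/c1c(F)c(F)c(F)c(F)c1F)[CH:4]=[C:7]=O`.

The two reactions drawn here belong to one class: read from left to right, each is an electrocyclic ring opening of a cyclobutenone to a vinylketene.

In both reactions the starting molecule has a four-membered carbon ring that holds one carbon-carbon double bond and one ketone carbonyl group. Going round the ring, C7 is the carbonyl carbon, C4 carries one hydrogen, C9 is the partner of C4 in the double bond, and C1 carries a hydrogen and a methyl group and closes the ring back to C7. The ring opens at C7-C1, which breaks, and this is the one bond that breaks in either reaction. C4-C9 drops to a single bond, while C9-C1 and C7-C4 each rise to a double bond.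

The one group that differs stands on C9. The propyl member has an unbranched three-carbon chain there; the pentafluorophenyl member has a benzene ring that carries five fluorine atoms and is joined to C9 through its sixth carbon. This position lies next to the breaking bond: C9 is bonded directly to C1, one end of C7-C1, and C9 is itself an atom of both C4-C9 and C9-C1.

Each product is an open-chain vinylketene. Its oxygen sits on C7, C7 is doubly bonded to C4, C4 is joined to C9, and C9 is doubly bonded to C1, which bears the methyl group. C9 keeps the propyl chain in the one product and the pentafluorophenyl ring in the other.

One set of geometries, from the gas phase, serves both media; no lower barrier is named where the two lie within 1.0 kcal/mol; the two barriers have the same kind of zero: the reactant at its lowest located minimum; the numbers compared are electronic energies at B3LYP-D3(BJ)/def2-SVP.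

In the gas phase one finds a barrier of 29.4 kcal/mol for the propyl member and of 30.7 kcal/mol for the pentafluorophenyl member: the propyl member has the lower barrier, by 1.3 kcal/mol.

For the propyl member the barrier in a conductor-like polarizable continuum model of acetonitrile is 31.3 kcal/mol, for the pentafluorophenyl member it is 32.5 kcal/mol: the two lie 1.2 kcal/mol apart, and the propyl member has the lower barrier.

With the change of medium the propyl member's barrier moves by +1.9 kcal/mol and the pentafluorophenyl member's by +1.8 kcal/mol; the gap between the two, counted as the pentafluorophenyl member's barrier less the propyl member's, changes from +1.3 kcal/mol to +1.2 kcal/mol, by 0.1 kcal/mol.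

For the 350 pairs counted in this class, which 307 reactions make up, 1.4 kcal/mol is the median size of a barrier's move and 0.4 kcal/mol that of a gap's; eight of ten gaps move by 0.7 kcal/mol or less; the order that is called in the gas phase, in 237 pairs, stands in the conductor-like model of acetonitrile in 213, is turned round in none and is too close to call in 24; the count takes in this pair too.

Turning to a further pair of the class, the estimate of the gap in the conductor-like model of acetonitrile is the gap in the gas phase, to within 0.7 kcal/mol in eight cases of ten; the barriers themselves move at least twice as far: 1.4 kcal/mol in the median against 0.4 kcal/mol; none of these numbers says how accurate the continuum model is.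

This pair's own move of the gap, 0.1 kcal/mol, lies within the 0.7 kcal/mol that covers eight cases of ten; the pair's order holds: the propyl member has the lower barrier in the gas phase and in the conductor-like model of acetonitrile.

How often such an estimate holds was counted on some computed cases of the class; for further cases it may hold less often.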